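Two bonds have to be made in `Clc1ccc([C:2]#[N+:9][S-:7])cc1.C[C:8](C=O)=[CH2:1]>>C[C@@:8]1(C=O)[S:7][N:9]=[C:2](c2ccc(Cl)cc2)[CH2:1]1`: C2-C1 and S7-C8. No bond breaks outright. C2-N9 drops to a double bond, and C1-C8 drops to a single bond.

Take the partners one at a time. The nitrile sulfide `[S-:7][N+:9]#[C:2]c1ccc(Cl)cc1` has three atoms in a row that matter here: C2, N9 and S7. C2 carries an aryl ring with chlorine para to it, N9 has a formal plus charge and S7 a formal minus charge. The other partner, methacrolein `[CH2:1]=[C:8](C)C=O`, brings the carbon-carbon double bond C1-C8. C1 is a methylene end with two hydrogens, and C8 carries a methyl group and the formyl group.

Three atoms from one partner and two from the other make up the product `C[C@:8]1(C=O)[CH2:1][C:2](c2ccc(Cl)cc2)=[N:9][S:7]1`, a five-membered ring holding one sulfur, one nitrogen and three carbons. Going round it, you meet S7, N9, C2, C1, C8 and then S7 again. The drawing settles which end goes where: the methylene end C1 is joined to C2, and the substituted carbon C8 is joined to S7. C1 keeps both hydrogens and becomes the ring methylene. C8 ends up with four different groups, namely the methyl group, the formyl group, S7 and C1, so it is a stereocentre, and the product is drawn as one hand of it. The formal charges on N9 and S7 are gone in the product. The formyl group, the chlorine and the nitrogen-sulfur bond come through as drawn. Nothing leaves: every atom of both partners is in the ring product, so no by-product has to be drawn.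

In the transition state on the way to this ring, the carbonyl of the formyl group is s-cis to the reacting C1-C8 double bond. How high is the pass?

Each number in a solvent rests on single points at the gas-phase geometries, in electronic energy at B3LYP-D3(BJ)/def2-SVP, and is set against the gas phase; the barrier is counted from the complex of the two partners; up to 0.5 kcal/mol counts as about the same. The calculation finds a barrier of 11.6 kcal/mol in the gas phase. The conductor-like model lowers the barrier by 1.5 kcal/mol in acetonitrile and lowers it by 0.8 kcal/mol in toluene. SMD lowers the barrier by 1.6 kcal/mol in acetonitrile and lowers it by 0.8 kcal/mol in toluene. The conductor-like model and SMD lie within 0.5 kcal/mol of each other in the barrier, for each solvent. The charges are IAO charges. As drawn, C2, N9 and S7 are the carbon, nitrogen and sulfur of the nitrile sulfide, and C1 and C8 are the two alkene carbons of methacrolein; C2-C1 and S7-C8 form, C2-N9 drops to a double bond and C1-C8 drops to a single bond. The labelled atoms bear about as much charge, whatever its sign, at the transition state as at the reactant end of the path. Take 100 steps computed alike whose labelled atoms bear about as much charge, signs aside, at the transition state: acetonitrile in the conductor-like model lowers the barrier in 51 of them, leaves it about the same in 33 and raises it in 16; this step is among the 51 with the lower barrier; in SMD acetonitrile lowers this step's barrier.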